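A: On seeing `c1cc2C(C(C[CH:10]=[O:11])=C(C(=O)c2cc1)O)=O.C1CC[C@H]([N:7]1/[CH:5]=[CH:8]\C)[C:6]([OH:2])=O>>[C@@H:10]([C@H:8](C)/[CH:5]=[N+:7]1/CCC[C@H]1[C:6]([O-:2])=O)(CC1=C(O)C(=O)c2c(cccc2)C1=O)[OH:11]` the forecaster pictured C8 attacking C10, with the acid of the proline ring handing H2 to O11.

B: What can we fix from the drawings alone?

A: What happens here is an addition of a proline enamine to an aldehyde.

B: And the bonds?

A: Two bonds form, C10-C8 and O11-H2, and H2-O2 breaks. C5-C8 becomes single, N7-C5 becomes a double bond and O11-C10 falls to a single bond. The product as drawn bears a positive charge on N7 and a negative charge on O2.

B: What did the forecaster make of those charges?

A: The forecaster reasoned that separated charge would be poorly stabilised here. It concluded that charge should be neutralised as it develops.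

B: Where should that put H2?

A: The forecaster expected H2 to be well advanced toward O11, since a developing negative charge on that oxygen next to a developing positive charge would be very costly. It pictured H2 as recognisably shared, with H2-O2 stretched.

B: And the new carbon-carbon bond?

A: The forecaster judged that C10-C8 should be fairly long but clearly engaged. It assumed a moderately early geometry. It reasoned that the proton transfer would let the bond tighten somewhat.

B: How did it get to a height for the barrier?

A: The forecaster expected the methylene group beside C10 to raise the electrophilicity of the aldehyde slightly, mistaking the source of any such pull, which is the attached quinone and not the methylene itself. It reasoned that the ordered cyclic transition state would lose little further entropy, since the partners would be associated beforehand. It assumed a small free-energy penalty on top of the electronic barrier.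

B: Then let us turn to the calculation. What stands behind its numbers?

A: Both energies and geometries were computed with a neural network potential, OrbMol v2. Values are gas-phase free energy (low modes after Grimme, at 298 K and 1 atm), counted from the complex of the two partners, except where stated. One initial conformer lies behind the barrier.

B: How do the two sides of the step compare?

A: The step comes out with a 5.9 kcal/mol reaction energy between the path's two minima.

B: And the climb to the saddle point?

A: The calculation assigns this step an 18.6 kcal/mol barrier. The blind forecast of 14.0 kcal/mol for the barrier lies 4.6 kcal/mol under the calculated value.

B: Now the bonds at the transition state. How far has each one changed?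

A: The bond orders are of Wiberg's kind, taken from GFN2-xTB. Around C5 the calculation finds a bond order of 1.35 for C5-C8 in the transition structure and a bond order of 1.41 for N7-C5. The two carbon-oxygen bonds come in with a bond order of 1.44 for O11-C10 and a bond order of 1.24 for O2-C6.

B: And the three bonds drawn as forming or breaking?

A: The computed structure carries a bond order of 0.45 for C10-C8, a bond order of 0.14 for O11-H2 and a bond order of 0.69 for H2-O2.

B: Lengths, then. What about the carbon-carbon contact?

A: The optimised saddle point has C10-C8 measuring 1.94 Å in the transition state. The forecast of 2.00 Å for C10-C8 is 0.06 Å longer than the calculated value. Next comes a C10-C8 distance of 1.56 Å at the path's end.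

B: And the proton between the two oxygens?

A: On the side of O11 the computation yields O11-H2 at 1.49 Å in the transition state and an O11-H2 distance of 1.00 Å at the product end. O11-H2 at the saddle point, 1.49 Å, is longer than H2-O2, 1.02 Å. On the side of O2 there are an H2-O2 distance of 0.98 Å at the reactant end and an H2-O2 distance of 1.02 Å at the transition state. The guess of 1.15 Å for H2-O2 is 0.13 Å longer than the calculated value. The potential imitates ωB97M-V in def2-TZVPD. A shift fitted to DFT on like steps lowered the energy of the saddle point by three tenths of a kcal/mol.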